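`C[C@@:9]1(c2ccncc2)[CH2:7][CH:4]=[N:1]1`

What does replacing the 4-pyridyl group on C9 by a trimethylsiloxy group do to the barrier and the transition state of a four-membered ring opening?

Both reactions start from the same ring of four atoms, N1, C4, C7 and C9, with a double bond between C4 and N1 and a methyl group on C9. The 4-pyridyl member runs as `C[C@@:9]1(c2ccncc2)[CH2:7][CH:4]=[N:1]1>>C/[C:9](c1ccncc1)=[N:1]\[CH:4]=[CH2:7]`. The trimethylsiloxy member starts from the reactant `C[Si](C)(C)O[C@:9]1(C)[CH2:7][CH:4]=[N:1]1` and opens in the same way. As drawn, C7-C9 breaks, C4-N1 drops to a single bond, and N1-C9 and C7-C4 each rise to a double bond. The ring becomes an open chain. The one group that differs sits directly on C9, an atom at one end of the bond that breaks. How high is the barrier in each member, and what does each transition state look like?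

What follows is electronic energy at ωB97M-V/def2-TZVP on geometries from B3LYP-D3(BJ)/def2-SVP in the gas phase wherever nothing else is named, with each barrier counted from the reactant at its lowest located minimum. With the group on C9 changed, from the 4-pyridyl member to the trimethylsiloxy member the barrier in electronic energy above the reactant at its lowest located minimum at ωB97M-V/def2-TZVP//B3LYP-D3(BJ)/def2-SVP in the gas phase goes down by 10.0 kcal/mol, from 36.7 kcal/mol to 26.7 kcal/mol.

By bond order is meant the Wiberg bond order in the IAO basis, by charge the IAO charge, at B3LYP-D3(BJ)/def2-SVP. The group stands on C9. The bond to ask about next is C7-C9. How far has it come at each saddle point? The share of its change in bond order that C7-C9 has made at the transition state of the 4-pyridyl member, 49%, and that at the transition state of the trimethylsiloxy member, 50%, are about the same. And where does each saddle point lie along its path? The transition state is central in both members.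

What charge does C9 carry, the atom that holds the group? The charge on C9 at the transition state of the 4-pyridyl member, 0.19 e, is more negative than that at the transition state of the trimethylsiloxy member, 0.38 e.

Each ring opens to a chain, and the energy of that chain against the ring is the next question. The reaction energy in electronic energy between the separate, relaxed molecules of the two sides at ωB97M-V/def2-TZVP//B3LYP-D3(BJ)/def2-SVP in the gas phase for the trimethylsiloxy member, -13.8 kcal/mol, is lower than that for the 4-pyridyl member, -4.7 kcal/mol. The pair also has barriers from the geometry calculation itself. The barrier in electronic energy above the reactant at its lowest located minimum at B3LYP-D3(BJ)/def2-SVP in the gas phase for the 4-pyridyl member, 31.6 kcal/mol, is higher than that for the trimethylsiloxy member, 23.2 kcal/mol.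

Back at the transition state, C7 is the other end of the breaking bond. The charge on C7 at the transition state of the trimethylsiloxy member, -0.41 e, is more negative than that at the transition state of the 4-pyridyl member, -0.36 e.

Does the charge on C7 at the transition state go along with the barrier here?

In this pair the lower barrier in electronic energy above the reactant at its lowest located minimum at ωB97M-V/def2-TZVP//B3LYP-D3(BJ)/def2-SVP in the gas phase goes with the more negative charge on C7 at the transition state.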